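Let us start with what the two paths share. On the board we have `Fc1ccccc1[C:3]#[N+:5][S-:4]` and `c1coc([CH:8]=[CH2:7])n1`, and whichever way they meet, the same kinds of change take place. C3 and S4 are the two ends of the molecule with the fluorophenyl ring that take up new bonds, and C7 and C8 are the two vinyl carbons that receive them. C7-C8 drops to a single bond. C3-N5, drawn as a triple bond in the reactant, is drawn as a double bond in each product. Both products carry a five-membered ring, and the fluorophenyl and oxazole rings stay as drawn.

The fork lies in the pairing of the ends. C8 bears the oxazole ring and C7 is the methylene end. On the substituted carbon at sulfur path, `Fc1ccccc1[C:3]#[N+:5][S-:4].c1coc([CH:8]=[CH2:7])n1>>Fc1ccccc1[C:3]1=[N:5][S:4][C@@H:8](c2ncco2)[CH2:7]1`, C3-C7 forms and S4-C8 forms. On the substituted carbon at carbon path, `Fc1ccccc1[C:3]#[N+:5][S-:4].c1coc([CH:8]=[CH2:7])n1>>Fc1ccccc1[C:3]1=[N:5][S:4][CH2:7][C@H:8]1c1ncco1`, C3-C8 forms and S4-C7 forms. So the two products are isomers. How far have the forming bonds come at each transition state? How high is each barrier? And where do the two transition states differ?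

Before we follow either path, a word on terms: by bond order is meant the Wiberg bond order in the IAO basis, by charge the IAO charge, at B3LYP-D3(BJ)/def2-SVP. Where do the two transition states stand along their paths? The transition state is early in both paths.

Take the substituted carbon at sulfur path, with C3-C7 and S4-C8 forming. Here on average the two forming bonds stand at 26% of their change in bond order at the transition state of the substituted carbon at sulfur path. The vinyl carbons in that structure carry a charge of -0.29 e on C7 and a charge of -0.15 e on C8.

Now the substituted carbon at carbon path, with C3-C8 and S4-C7 forming. Here on average the two forming bonds stand at 32% of their change in bond order at the transition state of the substituted carbon at carbon path. Its vinyl carbons carry a charge of -0.20 e on C8 and a charge of -0.26 e on C7.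

Next come the energies, and the ground rules go on the board with them: the level is ωB97M-V/def2-TZVP//B3LYP-D3(BJ)/def2-SVP in the gas phase and the energies are given in electronic energy, unless something else is named; a barrier is counted from the separated molecules. Each path has its barrier, and we write the two down as a pair: from the substituted carbon at sulfur path to the substituted carbon at carbon path the barrier in electronic energy above the separated molecules at ωB97M-V/def2-TZVP//B3LYP-D3(BJ)/def2-SVP in the gas phase goes down by 1.2 kcal/mol, from 7.1 kcal/mol to 5.9 kcal/mol. On these ωB97M-V/def2-TZVP barriers, the substituted carbon at carbon path is favoured over the substituted carbon at sulfur path, of the paths computed. Only some of the levels tried name that same path.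

What sets the two transition states apart? S4 takes up a new bond in each path, with a different vinyl carbon as its partner. What charge does it carry? The charge on S4 at the transition state of the substituted carbon at sulfur path, 0.05 e, is more negative than that at the transition state of the substituted carbon at carbon path, 0.09 e. And the forming bonds, seen side by side? The mean share of their change in bond order that the two forming bonds have made at the transition state of the substituted carbon at sulfur path, 26%, is smaller than that at the transition state of the substituted carbon at carbon path, 32%. What about C3 and the balance between the forming bonds? The two paths are about the same in the charge on C3 and the synchronicity, all at the transition state.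

The two products differ in where the oxazole ring stands: on the ring carbon next to sulfur in one, on the ring carbon next to C3 in the other. How do their energies stand against the starting molecules? The reaction energy in electronic energy between the separate, relaxed molecules of the two sides at ωB97M-V/def2-TZVP//B3LYP-D3(BJ)/def2-SVP in the gas phase on the substituted carbon at sulfur path, -51.1 kcal/mol, is lower than that on the substituted carbon at carbon path, -49.0 kcal/mol.

Finally we go back to the barriers, this time at the geometry's own level, where the barrier in electronic energy above the separated molecules at B3LYP-D3(BJ)/def2-SVP in the gas phase on the substituted carbon at sulfur path, 2.4 kcal/mol, and that on the substituted carbon at carbon path, 2.6 kcal/mol, are about the same.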